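The forecaster could see the two drawn reactants, `[H]/N=[C:2](/C)[NH2:1]` and `N/[CH:5]=[CH:9]\O`, the drawn product `[H]/N=[C:2](\C)[C@H:5](N)[C@H:9](O)[NH2:1]`, and which bonds change. It saw no energy, no distance and no bond order from the calculation.

The drawings give the outline. C2 carries a methyl group, an imino nitrogen and the amino nitrogen N1. C5 carries an amino group and C9 a hydroxyl group. In the product a new bond C2-C5 has formed and a new bond N1-C9 has formed, while C2-N1 is broken. The amino group that stood on C2 in the reactant stands on C9 in the product. C2, N1, C9 and C5 make up a ring of four atoms at the saddle point.

The forecaster reasoned that this tight four-atom arrangement would set the cost. It expected the orbitals to be poorly aligned in that ring, so the exchange should be expensive. The forecaster thought the amino and hydroxyl groups on the alkene would ease the charge separation. It also reasoned that the polarisation would be partly mismatched, since both alkene carbons carry such groups, so the relief should be limited. For the geometry the forecaster expected both new bonds to be stretched, and it guessed that the carbon-carbon contact would be the longer of the two. The forecaster argued that, with two bonds forming, one breaking and a tight ring, the transition state should be central.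

Now the geometry from the calculation. The saddle point shows lengths of 2.13 Å for C2-C5 and 1.79 Å for N1-C9 and 1.51 Å for C2-N1 at the transition state. A word on definitions comes next: charges are IAO charges and bond orders are Wiberg bond orders in the IAO basis, at B3LYP-D3(BJ)/def2-SVP on the data set's geometries. The calculation gives a bond order of 0.37 for C2-C5 at the transition state, a bond order of 0.57 for N1-C9 and a bond order of 0.88 for C2-N1. For the alkene bond it gives a bond order of 1.12 for C9-C5. On how much each bond has changed: C2-C5 has made 39% of its change in bond order, and N1-C9 has made 55% of its change in bond order. For the breaking bond, C2-N1 has made 25% of its change in bond order. For the set of three, on average the three forming and breaking bonds stand at 40% of their change in bond order.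

The charges at the four ring atoms are worth a look as well. The calculation gives C2 with a charge of 0.27 e and N1 with a charge of -0.35 e. On the alkene side it gives C9 with a charge of 0.20 e and C5 with a charge of -0.30 e.

The question of height needs a convention: barriers are counted from the separate reactants, each as the data set optimised it on its own; unless something else is named they are given in electronic energy, in the gas phase, at B3LYP-D3/TZVP. The energies are the RGD1 data set's own, at B3LYP-D3/TZVP; the set assigned the saddle point to this reaction with a trained classifier and reports no path followed from it at a DFT level; bond orders and charges are ours, at B3LYP-D3(BJ)/def2-SVP on the data set's geometries. The calculation gives a barrier of 53.5 kcal/mol in electronic energy at B3LYP-D3/TZVP in the gas phase (above the separate reactants, each as the data set optimised it on its own). For the balance between the two sides it gives a reaction energy of -16.3 kcal/mol in electronic energy at B3LYP-D3/TZVP in the gas phase (between the molecules of the two sides, each as the data set optimised it on its own). For the back reaction it gives a reverse barrier of 69.8 kcal/mol in electronic energy at B3LYP-D3/TZVP in the gas phase (above the product as the data set optimised it on its own).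

The verdicts come item by item. On the height: the blind forecast of 48.0 kcal/mol for the barrier in electronic energy at B3LYP-D3/TZVP in the gas phase (above the separate reactants, each as the data set optimised it on its own) came out 5.5 kcal/mol too low. On the carbon-carbon contact: the blind forecast of 2.15 Å for C2-C5 at the transition state came out 0.02 Å too long, which counts as a hit. On the nitrogen-carbon contact: the forecast of 2.05 Å for N1-C9 came out 0.26 Å too long. On where the saddle point stands between the two sides: the blind forecast that the transition state would be central does not hold: the transition state is early.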